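Which bonds must be made and which lost in the step `COC(=O)[c:1]1oc(=O)[cH:3][cH:9][cH:4]1.C[C:5]#[CH:8]>>COC(=O)[C@:1]12OC(=O)[C@H:3]([CH:9]=[CH:4]1)[C:5](C)=[CH:8]2`, and what stands on each side of it? As drawn, from left to right, this step is a Diels-Alder reaction of a 2-pyrone with an alkyne. The bonds to be made are C3-C5 and C1-C8, both new on the product side. No bond between the labelled atoms is cut outright. C5-C8 goes from triple to double, C3-C9 and C4-C1 drop to single bonds, and C9-C4 rises to a double bond. On the left stands the pyrone, a ring with a lactone carbonyl in it and a methyl ester group on the ring carbon next to the ring oxygen. That carbon is C1; C3 is the ring carbon next to the lactone carbonyl and carries a hydrogen. Beside it stands propyne, with its methyl group on C5 and a hydrogen on C8. On the right stands one bicyclic lactone, the adduct of both molecules. Its bridgeheads are C1 and C3, joined by three bridges: the ring oxygen with the lactone carbonyl carbon, C4 with C9, and C8 with C5. C1 bears the ester group, the ring oxygen, C4 and C8; C3 bears a hydrogen, the lactone carbonyl carbon, C9 and C5. Each reaction energy is taken between the separate, relaxed molecules of the two sides; both levels are run on one set of geometries, from B3LYP-D3(BJ)/def2-SVP; electronic energies in the gas phase are used throughout. This step's reaction energy is -33.3 kcal/mol at B3LYP-D3(BJ)/def2-SVP and -36.7 kcal/mol at ωB97M-V/def2-TZVP; that is a shift of -3.4 kcal/mol. In this class, with 389 steps counted, the same change of level shifts the reaction energy by -2.1 kcal/mol in the median, by -3.2 kcal/mol to -1.2 kcal/mol in eight of ten; among those counted, this step lies under that span. On a further step of the class, its reaction energy at B3LYP-D3(BJ)/def2-SVP less 2.1 kcal/mol stands for the one at ωB97M-V/def2-TZVP, allowing 1.1 kcal/mol (how far the span above reaches from its median); it is the shift's spread that the margin measures: how near either level comes to the true value is another matter. This step by the rule: -33.3 kcal/mol less 2.1 kcal/mol comes to -35.4 kcal/mol; the value computed at ωB97M-V/def2-TZVP is -36.7 kcal/mol, a gap of 1.3 kcal/mol, outside the margin.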